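`O=[CH:5][C:9](=O)[NH:6]CO`

You have one bond to make, C5-H6, and two to break, N6-H6 and C9-C5, in this reaction: `O=[CH:5][C:9](=O)[NH:6]CO>>O=[C:9]=[N:6]CO.O=[CH2:5]`. The class of this step gathers steps that start from one molecule, drawn from two public data sets and recomputed at one level, in each of which, as here, a carbon-hydrogen bond forms, a carbon-carbon bond breaks, a hydrogen-nitrogen bond breaks and a carbon-nitrogen single bond becomes a double bond. For the class it counts which bonds change and which of them share an atom, nothing else in the molecule; no member has more than 9 non-hydrogen atoms. What are you looking at? The reactant is one molecule, an amide with a formyl group on its carbonyl carbon. C9 carries the amide oxygen, N6 and C5. C5 is the formyl carbon, with its oxygen and its own hydrogen. N6 bears H6 and a hydroxymethyl group. How many atoms make up the ring of reacting atoms at the saddle point? Four: C5, C9, N6 and H6, with H6 between N6 and C5. Where does H6 end up? On C5, through the new C5-H6 bond, and C5 now bears two hydrogens and its oxygen: that molecule is formaldehyde. What becomes of the rest of the amide? N6-C9 rises to a double bond. C9 now bears a double bond to N6 and a double bond to its oxygen, and N6 bears the hydroxymethyl group alone: that molecule is hydroxymethyl isocyanate. B3LYP-D3(BJ)/def2-SVP, gas phase, for energies, geometries and harmonic frequencies alike; in this class one molecule passes through the saddle point, and both barriers count from the minimum at the reactant end of the path. Vibrations keep half a quantum each even at absolute zero: the zero-point energy; its change on the way to the saddle point goes into the barrier. -6.3 kcal/mol: that is the correction of this step, whose barrier is 92.3 kcal/mol in electronic energy and 86.0 kcal/mol with zero-point energy. Among 163 steps of this class the correction runs from -6.6 kcal/mol to -3.5 kcal/mol in four cases of five, with -5.1 kcal/mol as its median; the step told here lies inside that range. An estimate for a further step of the class: its electronic barrier with 5.1 kcal/mol taken off, give or take 1.6 kcal/mol; at least four counted steps in five bear that out. For this step the median correction gives 87.2 kcal/mol, the computed barrier 86.0 kcal/mol: a gap of 1.2 kcal/mol, inside the margin.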